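Start with the groups at the reacting atoms of this step: `N[O:6][CH2:3][NH:9][CH:2]=O>>[NH:9]=[CH2:3].N[O:6][CH:2]=O`. What is called its class here: steps of two public data sets, computed anew, whose bonds form, break and change in order between the same elements and in the same pattern as this one's. What does O6 carry? It carries an amino group on one side and the methylene carbon C3 on the other. C3 bears two hydrogens and links O6 to N9. And N9? It bears one hydrogen and the formyl carbon C2, and C2 bears its own hydrogen and a carbonyl oxygen. You can therefore read the nitrogen end of `NOCNC=O` as an amide of formic acid, while the other end holds an oxygen-nitrogen link with a free amino group.

Now, which bonds have to change? You have one molecule going to two, and you find that out by asking where each reacting atom ends up. The formyl carbon is bonded to N9 on the left of the arrow and to O6 on the right. C2-O6 forms and N9-C2 breaks. C3-O6 breaks as well, and this cuts the chain between the methylene carbon and the oxygen. C3-N9 rises to a double bond. At the saddle point, the reacting atoms C2, O6, C3 and N9 form a ring of four atoms.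

What is new on the product side? One fragment is `C=N`, methanimine, with its carbon-nitrogen double bond. The other is `N[O:6][CH:2]=O`, in which O6 now bears the formyl group in place of the methylene carbon. The amino group on O6 and the carbonyl oxygen on C2 stay as drawn.

On geometries from B3LYP-D3(BJ)/def2-SVP throughout: electronic energies in the gas phase, with barriers from the minimum at the reactant end of the path. From M06-2X/def2-TZVP to ωB97M-V/def2-TZVP this step's barrier goes from 67.7 kcal/mol to 65.5 kcal/mol: by -2.2 kcal/mol. That move has a median of -3.2 kcal/mol in its class (143 steps computed alike) and runs from -3.8 kcal/mol to -2.0 kcal/mol in eight of ten: this step lies inside that span. What to allow for on a next step of this class computed alike: 1.2 kcal/mol around the barrier at M06-2X/def2-TZVP with the class's median added, as in eight of ten or more of these steps. For this step too the sum came within the allowance: 64.5 kcal/mol, 1.0 kcal/mol from its barrier at ωB97M-V/def2-TZVP; taken as it is, the barrier at M06-2X/def2-TZVP misses that at ωB97M-V/def2-TZVP by 2.2 kcal/mol; this step is one of the 143 steps counted.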